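`FC(F)(F)c1ccc([C:7]([CH:8]=[C:5]=[O:4])=[O:1])cc1.[CH2:2]=[O:6]`

What happens to the barrier when the group on C7, an atom that takes on neither new bond, is exchanged? Two reactions have to be held side by side. In one, formaldehyde `[CH2:2]=[O:6]` adds to `[O:4]=[C:5]=[CH:8][C:7](=[O:1])c1ccc(C(F)(F)F)cc1`; in the other, the same formaldehyde adds to `[O:4]=[C:5]=[CH:8][C:7](=[O:1])Br`. The group on C7 is a 4-(trifluoromethyl)phenyl ring in the first and a bromine atom in the second, and nothing else differs. Two bonds form in each: O1-C2, from the oxygen on C7 to the formaldehyde carbon, and C5-O6, from the formaldehyde oxygen to the carbon that carries O4. C7 is bonded directly to O1. C5 lies one atom further along the chain, beyond C8.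

A careful reader has several things to ask. Does the barrier respond to the exchange at all? Does the bond at O1, next to the changed group, respond in the same measure as the bond at C5? How evenly do the two bonds change, and where does each step end?

The barrier needs a convention: unless something else is named, an energy here is an electronic energy at ωB97M-V/def2-TZVP on geometries from B3LYP-D3(BJ)/def2-SVP in the gas phase, and a barrier is counted from the separated molecules. Going from the bromo member to the 4-(trifluoromethyl)phenyl member lowers the barrier in electronic energy above the separated molecules at ωB97M-V/def2-TZVP//B3LYP-D3(BJ)/def2-SVP in the gas phase by 2.4 kcal/mol, from 5.3 kcal/mol to 2.9 kcal/mol.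

That figure is an energy and leaves the structures open, and the structures are what have to be examined now. To follow the bonds, a measure is needed: bond orders are Wiberg bond orders in the IAO basis, at B3LYP-D3(BJ)/def2-SVP. The inspection starts at O1, beside the changed group. How far has O1-C2 come in each member? The share of its change in bond order that O1-C2 has made at the transition state of the 4-(trifluoromethyl)phenyl member, 14%, is smaller than that at the transition state of the bromo member, 20%. Then the other end of the chain: what of C5-O6? The share of its change in bond order that C5-O6 has made at the transition state of the 4-(trifluoromethyl)phenyl member, 16%, is smaller than that at the transition state of the bromo member, 31%. Taking the two new bonds as a pair, the mean share of their change in bond order that the two forming bonds have made at the transition state of the 4-(trifluoromethyl)phenyl member, 15%, is smaller than that at the transition state of the bromo member, 26%. Where on the path do these saddle points stand? The transition state is early in both members.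

Progress alone leaves the question of balance unanswered. How evenly do the two bonds change in each member? The synchronicity at the transition state of the bromo member, 0.77, is smaller than that at the transition state of the 4-(trifluoromethyl)phenyl member, 0.94.

The products are `O=C1C=C(c2ccc(C(F)(F)F)cc2)OCO1` and `O=C1C=C(Br)OCO1`, each a six-membered ring. What does the calculation give for the whole step? The reaction energy in electronic energy between the separate, relaxed molecules of the two sides at ωB97M-V/def2-TZVP//B3LYP-D3(BJ)/def2-SVP in the gas phase for the 4-(trifluoromethyl)phenyl member, -34.9 kcal/mol, is lower than that for the bromo member, -24.6 kcal/mol.

One question remains. Does the barrier in this pair go along with the progress of C5-O6 at the transition state?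

In this pair the lower barrier in electronic energy above the separated molecules at ωB97M-V/def2-TZVP//B3LYP-D3(BJ)/def2-SVP in the gas phase goes with the smaller share of its change in bond order that C5-O6 has made at the transition state.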